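Start with what sits on the reacting atoms in `O=[S@:4]1[CH2:3][CH:9]=[CH:7][C@H:6](c2ccc(Br)cc2)[O:2]1>>O=[S:4]=[O:2].Brc1ccc(/[CH:6]=[CH:7]\[CH:9]=[CH2:3])cc1`: C6 carries a para-bromophenyl group and one hydrogen and is bonded to O2, C3 is a methylene carbon bonded to S4, and S4 carries a further oxygen, doubly bonded and outside the ring. The step drawn here, read from left to right, is a retro-hetero-Diels-Alder loss of sulfur dioxide from a sultine to a diene. What do you have on the left? One molecule, a six-membered ring running S4, C3, C9, C7, C6, O2, with a double bond between C9 and C7; S4 and C6 are both stereocentres as drawn. What do you have on the right? Two molecules. One is sulfur dioxide, in which S4 holds O2 and the further oxygen. The other is a butadiene chain running C3, C9, C7, C6, with its methylene end at C3 and the para-bromophenyl group at C6; that group and C9 stand cis across the C7-C6 double bond. Which bonds are gone? Two break: C3-S4 and C6-O2. Which are new? C3-C9 rises to a double bond, C7-C6 rises to a double bond and O2-S4 rises to a double bond, while C9-C7 drops to a single bond.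

The energies are electronic, in the gas phase; a reaction energy is the difference between the separate, relaxed molecules of the two sides; the geometries come from B3LYP-D3(BJ)/def2-SVP and stay the same at both levels. For this step the calculation gives a reaction energy of 9.7 kcal/mol at M06-2X/def2-TZVP and of 8.5 kcal/mol at ωB97M-V/def2-TZVP: the reaction energy shifts by -1.2 kcal/mol. Over 326 counted steps of this class, the median shift is -2.0 kcal/mol and eight of ten fall between -2.5 kcal/mol and -1.1 kcal/mol; this step is among those counted and lies inside that span. For a further step in this class, take 2.0 kcal/mol off its reaction energy at M06-2X/def2-TZVP to estimate the one at ωB97M-V/def2-TZVP; 0.9 kcal/mol is the margin, that span's farthest reach from its median; it is the shift's spread that the margin measures: how near either level comes to the true value is another matter. Applied to this step, the rule turns 9.7 kcal/mol into 7.7 kcal/mol (less 2.0 kcal/mol); the calculation at ωB97M-V/def2-TZVP has 8.5 kcal/mol; the difference, 0.8 kcal/mol, is inside the margin.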